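Question: for the addition of `[CH2:5]=[N+:6]=[N-:8]` to `COC(=O)[C:3]#[C:1]C(F)(F)F`, what is meant by "the barrier" of the single saddle point, and which numbers can carry that name?

The bonds change within a ring of five atoms: C5, N6 and N8 of the first molecule, C1 and C3 of the second. As drawn, `[CH2:5]=[N+:6]=[N-:8]` has a methylene end C5, a central N6 with a formal positive charge and a terminal N8 with a formal negative charge. In `COC(=O)[C:3]#[C:1]C(F)(F)F` the triple bond joins C3, which bears the ester group, to C1, which bears the trifluoromethyl group. Two bonds form: C5-C3 closes at the ester-bearing carbon, and N8-C1 closes at the carbon with the trifluoromethyl group. Inside the ring C5-N6 drops to a single bond, and C1-C3 drops from a triple to a double bond. The product is `COC(=O)[C:3]1=[C:1](C(F)(F)F)[N:8]=[N:6][CH2:5]1`.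

The whole step is `[CH2:5]=[N+:6]=[N-:8].COC(=O)[C:3]#[C:1]C(F)(F)F>>COC(=O)[C:3]1=[C:1](C(F)(F)F)[N:8]=[N:6][CH2:5]1`. How high is the saddle point, from where is the height counted, and what do other levels and media make of the same geometries?

A convention comes before any energy: unless something else is named, an energy here is an electronic energy at ωB97M-V/def2-TZVP on geometries from B3LYP-D3(BJ)/def2-SVP in the gas phase, and a barrier is counted from the separated molecules. Under that convention the calculation finds an 8.3 kcal/mol barrier in electronic energy above the separated molecules at ωB97M-V/def2-TZVP//B3LYP-D3(BJ)/def2-SVP in the gas phase.

Now the starting point of the count. The two molecules can meet in a complex ahead of the saddle point, and this complex is a second zero. Counted from there, the same saddle point stands for a 12.3 kcal/mol barrier in electronic energy above the complex of the two partners at ωB97M-V/def2-TZVP//B3LYP-D3(BJ)/def2-SVP in the gas phase. How far apart do the two zeros lie at the level of the geometry itself? There, counted from the complex of the two partners the barrier in electronic energy at B3LYP-D3(BJ)/def2-SVP in the gas phase is 5.5 kcal/mol higher than counted from the separated molecules. One caution: in a basis of this size each partner borrows the other's basis functions once the two are close, which lowers the complex and the transition state by a few kcal/mol against the separated molecules (basis-set superposition).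

Next the level of theory, with the zero back at the free partners. With nothing reoptimised, on the geometries optimised at B3LYP-D3(BJ)/def2-SVP, the saddle point's and those of the minima on both sides, the barrier in electronic energy above the separated molecules in the gas phase comes to 5.5 kcal/mol at B3LYP-D3(BJ)/def2-SVP, 7.8 kcal/mol at B3LYP-D3(BJ)/def2-TZVP, 6.9 kcal/mol at M06-2X/6-311+G(d,p), 11.0 kcal/mol at ωB97X-D/def2-TZVP and 8.3 kcal/mol at ωB97M-V/def2-TZVP. Each of these can also be quoted as a shift against the geometry's own level. For the change of basis alone, set against B3LYP-D3(BJ)/def2-SVP, B3LYP-D3(BJ)/def2-TZVP//B3LYP-D3(BJ)/def2-SVP raises the barrier, counted from the separated molecules, by 2.4 kcal/mol, both in electronic energy in the gas phase. For another functional, set against B3LYP-D3(BJ)/def2-SVP, M06-2X/6-311+G(d,p)//B3LYP-D3(BJ)/def2-SVP raises the barrier, counted from the separated molecules, by 1.4 kcal/mol, both in electronic energy in the gas phase. For a third functional, set against B3LYP-D3(BJ)/def2-SVP, ωB97X-D/def2-TZVP//B3LYP-D3(BJ)/def2-SVP raises the barrier, counted from the separated molecules, by 5.5 kcal/mol, both in electronic energy in the gas phase.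

The medium comes at the end, as four continuum descriptions of two solvents. For the first of them, going from the gas phase to a conductor-like polarizable continuum model of toluene at B3LYP-D3(BJ)/def2-SVP, in electronic energy, moves the barrier, counted from the separated molecules, by 0.7 kcal/mol, which counts as about the same. With the other model of the same solvent, going from the gas phase to the SMD (solvation model based on density) continuum model of toluene at B3LYP-D3(BJ)/def2-SVP, in electronic energy, lowers the barrier, counted from the separated molecules, by 1.1 kcal/mol. Turning to the second solvent, going from the gas phase to a conductor-like polarizable continuum model of acetonitrile at B3LYP-D3(BJ)/def2-SVP, in electronic energy, lowers the barrier, counted from the separated molecules, by 1.4 kcal/mol. Finally, going from the gas phase to the SMD (solvation model based on density) continuum model of acetonitrile at B3LYP-D3(BJ)/def2-SVP, in electronic energy, lowers the barrier, counted from the separated molecules, by 2.3 kcal/mol.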